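Notes to self on `C=[CH:5][CH:8](O)[CH2:4][C:2](=O)CO>>O[CH:8]=[CH2:4].C=[CH:5][C:2](=O)CO`. Start with what sits where in `C=[CH:5][CH:8](O)[CH2:4][C:2](=O)CO`. C8 is the carbinol carbon: it carries the hydroxyl group, the vinyl group through C5, and the methylene C4. C4 links C8 to the ketone carbon C2, and C2 also bears the hydroxymethyl group. The products are `O[CH:8]=[CH2:4]` and `C=[CH:5][C:2](=O)CO`.

Reading the two sides against each other: the vinyl group changes its partner. C8-C5 breaks, C2-C5 forms, so the vinyl carbon ends up on the carbonyl carbon. C4-C2 breaks, which frees the fragment made of C8 and C4. C8-C4 rises to a double bond, and with the hydroxyl group still on C8 that fragment is the enol. At the saddle point the reacting atoms C2, C5, C8 and C4 form a ring of four atoms.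

Open questions before any energy. How high is the barrier for this step? How far does that number differ from one level to another, when the saddle point and the minima on both sides are kept as optimised once and the other levels are single points on them? And what does the reaction energy come to?

Convention for everything below: the level is B3LYP-D3(BJ)/def2-SVP in the gas phase and the energies are given in electronic energy, unless something else is named; a barrier is counted from the minimum at the reactant end of the path.

For the geometry's own level, the step comes with a 69.7 kcal/mol barrier in electronic energy above the minimum at the reactant end of the path at B3LYP-D3(BJ)/def2-SVP in the gas phase. The product side gives a reaction energy in electronic energy between the minima at the two ends of the path at B3LYP-D3(BJ)/def2-SVP in the gas phase that comes to 12.2 kcal/mol.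

Next level, by name the one lacking the dispersion term. Here I get a 70.5 kcal/mol barrier in electronic energy above the minimum at the reactant end of the path at B3LYP/def2-SVP//B3LYP-D3(BJ)/def2-SVP in the gas phase. Against the starting level, going from B3LYP-D3(BJ)/def2-SVP to B3LYP/def2-SVP//B3LYP-D3(BJ)/def2-SVP, in electronic energy in the gas phase, moves the barrier, counted from the minimum at the reactant end of the path, by 0.7 kcal/mol, which counts as about the same. For the two ends of the path this level has a reaction energy in electronic energy between the minima at the two ends of the path at B3LYP/def2-SVP//B3LYP-D3(BJ)/def2-SVP in the gas phase that comes to 9.4 kcal/mol.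

Then the third level. The single points yield a 73.9 kcal/mol barrier in electronic energy above the minimum at the reactant end of the path at M06-2X/def2-TZVP//B3LYP-D3(BJ)/def2-SVP in the gas phase. The ends of the path are separated by a reaction energy in electronic energy between the minima at the two ends of the path at M06-2X/def2-TZVP//B3LYP-D3(BJ)/def2-SVP in the gas phase that comes to 15.5 kcal/mol. As for the shift, going from B3LYP-D3(BJ)/def2-SVP to M06-2X/def2-TZVP//B3LYP-D3(BJ)/def2-SVP, in electronic energy in the gas phase, raises the barrier, counted from the minimum at the reactant end of the path, by 4.1 kcal/mol.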